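`C#[C:4][C:8](C)(O)[N:5]=[C:2]=O>>C#[C:4][C:2](=O)/[N:5]=[C:8](\C)O`

As drawn, the reactant is a quaternary carbon that carries an ethynyl group, a methyl group, a hydroxyl group and an isocyanate group. In the product the ethynyl group sits on the former isocyanate carbon, now an acyl carbon, and the nitrogen is doubly bonded to the carbon that keeps methyl and hydroxyl. C2-C4 forms and C8-C4 breaks.

In e, and in the order reactant end of the path, transition state, product end, the labelled atoms bear these IAO charges, at B3LYP-D3(BJ)/def2-SVP: C4 -0.07, -0.23, -0.06; C8 0.34, 0.47, 0.42; N5 -0.34, -0.47, -0.38; C2 0.51, 0.48, 0.42.

C4 is the alkyne carbon through which the ethynyl group is attached, to the quaternary carbon in the reactant and to the carbonyl carbon in the product. For this migrating carbon, at the transition state C4 is more negative than at the reactant end of the path, by 0.16 e, and than at the product end, by 0.17 e.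

C8 is the carbon that holds the methyl and hydroxyl groups and is bonded to the nitrogen on both sides of the arrow. In the calculation the largest shift toward positive charge among the labelled atoms on the way to the transition state is C8's: 0.13 e.

Signs left aside, there is more charge on the labelled atoms at the transition state than at the reactant end of the path or at the product end.

Again reactant end, transition state, product end of the path: the Wiberg orders (IAO basis, at B3LYP-D3(BJ)/def2-SVP) of the bonds that change: C2-C4 0.01, 0.51, 1.02; C8-C4 1.00, 0.42, 0.01; C8-N5 0.92, 1.09, 1.67; C2-N5 1.96, 1.48, 1.11.

C2-C4 and C8-C4 both end at the alkyne carbon, and with N5 between C8 and C2 the reacting atoms close a ring of four atoms at the transition state. Along that ring, at the transition state the bonds that form or break have gone through about the same share of their change in bond order: 50% to 58%.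

Reactant end of the path, transition state, product end: in that order, the sum of the Wiberg orders of the changing bonds that end at one atom: C4 (C2-C4 and C8-C4): 1.01, 0.93, 1.03, the transition state's neither the lowest nor the highest of the three by as much as 0.10; C8 (C8-C4 and C8-N5): 1.92, 1.51, 1.68, the transition state's the lowest of the three.

Of every 100 labelled atoms, in the steps computed for this set as this one was, that have two or more changing bonds and are more negative at the transition state than at either end of the path, the sum of these bonds' orders is lowest at the transition state, by 0.10 or more against both ends, in 95, neither lowest nor highest by that much in 5, and highest in 0; C4 is one of the 5 in which it is neither.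

For the passage of the ethynyl group from C8 to C2 the calculation finds a 55.0 kcal/mol barrier in electronic energy above the minimum at the reactant end of the path at ωB97M-V/def2-TZVP//B3LYP-D3(BJ)/def2-SVP in the gas phase.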